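`CC(C)(C)[C@@H:3](C)[C:6](=O)[N:4]=[N+:7]=[N-:2]`

Five acyl azides differ in one group, the one on C3: how much of that difference reaches the barrier of their rearrangement, and what else changes from member to member along with it?

Begin with what all five share, taking the tert-butyl member as the example: `CC(C)(C)[C@@H:3](C)[C:6](=O)[N:4]=[N+:7]=[N-:2]>>CC(C)(C)[C@@H:3](C)[N:4]=[C:6]=O.[N:7]#[N:2]`. Read the labels with care. C6 is the carbonyl carbon, N4 is the azide nitrogen bonded to it, N7 is the central azide nitrogen and N2 the terminal one. C3 carries a hydrogen, a methyl group and the group that varies. In the isocyanate C3 is bonded to N4, so C3-N4 forms, C3-C6 breaks and N4-N7 breaks: one bond forms and two break. C6-N4 rises to a double bond, N7-N2 rises to a triple bond, and N7 and N2 leave as dinitrogen. All of these changes belong to the same step, and all five members go through them.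

What differs, and where does it sit? Every varied group stands directly on C3, the carbon that exchanges C6 for N4 as its partner. The tert-butyl member `C[C@@H:3]([C:6](=O)[N:4]=[N+:7]=[N-:2])C(C)(C)C` and the isobutyl member `CC(C)C[C@@H:3](C)[C:6](=O)[N:4]=[N+:7]=[N-:2]` have groups of carbon and hydrogen alone. In the tert-butyl member, the atom on C3 is a carbon bearing three methyl groups; in the isobutyl member, a methylene stands between C3 and the branch. The (methoxycarbonyl)methyl member `COC(=O)C[C@H:3](C)[C:6](=O)[N:4]=[N+:7]=[N-:2]` also has a methylene on C3, and that methylene carries an ester group. The dimethoxymethyl member `COC(OC)[C@H:3](C)[C:6](=O)[N:4]=[N+:7]=[N-:2]` has on C3 a carbon bearing two methoxy groups and one hydrogen. In the chloro member `C[C@H:3](Cl)[C:6](=O)[N:4]=[N+:7]=[N-:2]` the atom on C3 is chlorine, whereas the other four have carbon there. Three groupings can be read off the drawings: by the atom on C3, four against one; by a methylene on C3, the isobutyl and (methoxycarbonyl)methyl members; by a branched carbon on C3, the tert-butyl and dimethoxymethyl members.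

A drawing holds bonds and groups; heights have to come from the calculation. The convention for them is this: barriers are counted from the reactant at its lowest located minimum; unless something else is named they are given in electronic energy, in the gas phase, at ωB97M-V/def2-TZVP//B3LYP-D3(BJ)/def2-SVP.

What has to be known now is the barrier of each member, and the two groups of carbon and hydrogen alone are the natural pair to start with. For that pair, the barrier in electronic energy above the reactant at its lowest located minimum at ωB97M-V/def2-TZVP//B3LYP-D3(BJ)/def2-SVP in the gas phase for the tert-butyl member, 26.0 kcal/mol, and that for the isobutyl member, 25.8 kcal/mol, are about the same. The next pair to ask about holds the chlorine and the ester group. Here, the barrier in electronic energy above the reactant at its lowest located minimum at ωB97M-V/def2-TZVP//B3LYP-D3(BJ)/def2-SVP in the gas phase for the chloro member, 27.8 kcal/mol, and that for the (methoxycarbonyl)methyl member, 27.8 kcal/mol, are about the same. The dimethoxymethyl group remains, and the calculation assigns it a 26.8 kcal/mol barrier in electronic energy above the reactant at its lowest located minimum at ωB97M-V/def2-TZVP//B3LYP-D3(BJ)/def2-SVP in the gas phase for the dimethoxymethyl member. How much of the change of group reaches the barrier, then? The answer to the opening question is a range of 2.0 kcal/mol between the lowest and the highest value of the barrier in electronic energy above the reactant at its lowest located minimum at ωB97M-V/def2-TZVP//B3LYP-D3(BJ)/def2-SVP in the gas phase in the series.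

A sceptic wants to see more than one quantity before saying anything about such a spread. Does the energy of the whole reaction change from member to member? Each value has to be laid beside its barrier, one at a time. The tert-butyl group comes with a reaction energy of -54.8 kcal/mol in electronic energy between the separate, relaxed molecules of the two sides at ωB97M-V/def2-TZVP//B3LYP-D3(BJ)/def2-SVP in the gas phase for the tert-butyl member. Beside it stands a reaction energy of -54.0 kcal/mol in electronic energy between the separate, relaxed molecules of the two sides at ωB97M-V/def2-TZVP//B3LYP-D3(BJ)/def2-SVP in the gas phase for the isobutyl member. Next comes a reaction energy of -55.7 kcal/mol in electronic energy between the separate, relaxed molecules of the two sides at ωB97M-V/def2-TZVP//B3LYP-D3(BJ)/def2-SVP in the gas phase for the chloro member. Then there is a reaction energy of -52.0 kcal/mol in electronic energy between the separate, relaxed molecules of the two sides at ωB97M-V/def2-TZVP//B3LYP-D3(BJ)/def2-SVP in the gas phase for the (methoxycarbonyl)methyl member. The set is complete with a reaction energy of -54.3 kcal/mol in electronic energy between the separate, relaxed molecules of the two sides at ωB97M-V/def2-TZVP//B3LYP-D3(BJ)/def2-SVP in the gas phase for the dimethoxymethyl member.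

Energies leave open what the atoms are doing at the saddle point, and that needs a measure of its own. Here, the bond orders are of Wiberg's kind, in the IAO basis, at B3LYP-D3(BJ)/def2-SVP. Where on the path does the saddle point lie? The transition state is early in all five members.

What do the three reacting distances look like there? The optimised structures have 2.19 Å for C3-N4 and 1.60 Å for C3-C6 and 1.80 Å for N4-N7 at the transition state of the tert-butyl member, and 2.20 Å for C3-N4 and 1.60 Å for C3-C6 and 1.79 Å for N4-N7 at the transition state of the isobutyl member. For the chlorine-bearing structure the distances are 2.18 Å for C3-N4 and 1.62 Å for C3-C6 and 1.81 Å for N4-N7 at the transition state of the chloro member. The two oxygen-bearing groups give 2.19 Å for C3-N4 and 1.60 Å for C3-C6 and 1.80 Å for N4-N7 at the transition state of the (methoxycarbonyl)methyl member, and 2.19 Å for C3-N4 and 1.60 Å for C3-C6 and 1.81 Å for N4-N7 at the transition state of the dimethoxymethyl member.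

Distances in ångström are one thing; how much of the bonding has changed is another. What share of the change in bond order has been made at the saddle point? Take the two groups of carbon and hydrogen: the three forming and breaking bonds have made 34% of their change in bond order on average at the transition state of the tert-butyl member, and the three forming and breaking bonds have made 34% of their change in bond order on average at the transition state of the isobutyl member. With chlorine on C3, the three forming and breaking bonds have made 35% of their change in bond order on average at the transition state of the chloro member. For the two remaining groups, the three forming and breaking bonds have made 34% of their change in bond order on average at the transition state of the (methoxycarbonyl)methyl member, and the three forming and breaking bonds have made 34% of their change in bond order on average at the transition state of the dimethoxymethyl member.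

How evenly do the bonds change? The calculation assigns a synchronicity of 0.51 at the transition state of the tert-butyl member, and a synchronicity of 0.52 at the transition state of the isobutyl member. The other three carry a synchronicity of 0.52 at the transition state of the chloro member, a synchronicity of 0.52 at the transition state of the (methoxycarbonyl)methyl member and a synchronicity of 0.52 at the transition state of the dimethoxymethyl member.

An average over three bonds leaves one question unasked: which single bond stands where within a member? Take the tert-butyl member again: at the transition state of the tert-butyl member, N4-N7 is further along than C3-N4, and at the transition state of the tert-butyl member, C3-C6 is less advanced than N4-N7. Does chlorine on C3 alter that picture? At the transition state of the chloro member, C3-N4 is less advanced than N4-N7, and at the transition state of the chloro member, N4-N7 is further along than C3-C6. And with two methoxy groups on the carbon next to C3? At the transition state of the dimethoxymethyl member, C3-N4 is less advanced than N4-N7, and at the transition state of the dimethoxymethyl member, C3-C6 is less advanced than N4-N7.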